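Study notes, one step, forecast then calculation. The forecaster saw the structures, the bonds that change and the question asked, and it saw no number from the calculation. That is the whole starting position, so I write down the drawing before anything else.

The reaction as drawn: `CC[CH:8]=[N+:9]=[N-:6].c1coc([C:5]#[CH:7])n1>>CC[C@@H:8]1[N:9]=[N:6][CH:7]=[C:5]1c1ncco1`.

The step drawn here, read from left to right, is a 1,3-dipolar cycloaddition of a diazo compound to an alkyne.

Reading the drawing, partner A is `CC[CH:8]=[N+:9]=[N-:6]`, which bears N6, C8 and N9, and partner B is `[CH:7]#[C:5]c1ncco1`, which bears C5 and C7. In partner A, C8 carries the ethyl group and is joined to N9, and N9 is joined to N6. In partner B, C5 carries the oxazole ring and is triple-bonded to C7, which bears one hydrogen. Two bonds must form: C8-C5 and N6-C7. The product ring holds five atoms: C8, N9, N6, C7 and C5.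

Now the reasoning from the structures alone. The forecaster reasoned that the oxazole ring would polarise the alkyne, but mistook C5 for the electrophilic end, which with this acceptor ring is the far carbon, C7. It reasoned that C8 would be the nucleophilic end of the dipole and N6 the electrophilic end. On its mistaken premise about C5, the forecaster judged this pairing to be the matched arrangement. The forecaster expected C8-C5 to be the shorter of the two forming bonds at the transition state, because it judged the main donor-acceptor interaction to run there. N6-C7 should stay the longer contact.

For the barrier, the forecaster judged partner A to be a reactive dipole with a high-lying occupied orbital. It reasoned that the oxazole ring would lower the acceptor orbital of the alkyne. It also thought a terminal alkyne with one heteroaryl group would be only moderately activated, so the barrier should sit below that of unactivated alkynes. The forecaster expected a strongly exothermic step, with new bonds replacing pi bonds. It concluded that the transition state should be early.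

On to the calculation, and to geometry before energy. The optimised transition state carries a single imaginary frequency of 384i cm-1. C8-C5 makes up 57% of the stretching of the two forming bonds in the imaginary mode, and N6-C7 makes up 43% of the stretching of the two forming bonds in the imaginary mode.

Take the carbon-carbon contact now. The optimised structure has a C8-C5 distance of 2.28 Å at the transition state. The forecast of 2.25 Å for C8-C5 was 0.03 Å too short, which counts as a hit. The other contact comes out in the calculation as an N6-C7 distance of 2.35 Å. The forecast of 2.45 Å for N6-C7 was 0.10 Å too long, which counts as a hit. For scale, the finished ring has a C8-C5 distance of 1.50 Å at the product end of the path and an N6-C7 distance of 1.42 Å.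

Distances alone leave the electronic picture open, so bond orders are the next thing to write down. For these notes, by bond order is meant the Wiberg bond order in the IAO basis, by charge the IAO charge, at B3LYP-D3(BJ)/def2-SVP. The forming bonds come out with C8-C5 with a bond order of 0.27 at the transition state and N6-C7 with a bond order of 0.25. Inside the partners stand C8-N9 with a bond order of 1.33, C5-C7 with a bond order of 2.50 and N9-N6 with a bond order of 2.29.

How far have the new bonds come? C8-C5 has covered 27% of the way to its product bond order, and N6-C7 has covered 21% of the way to its product bond order. On average the two forming bonds stand at 24% of their change in bond order, with a synchronicity of 0.88 at the transition state.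

And the look of the transition state? The blind forecast that the transition state would be early holds: this is an early transition state. Along the path the bonds change in one stage.

Next, charge between the partners: partner A has given up 0.16 e of charge at the transition state, and partner B has taken up 0.16 e of charge at the transition state. Atom by atom, the diazo carbon shows -0.23 e on C8 at the reactant end of the path beside -0.12 e on C8 at the transition state. The terminal nitrogen shows -0.19 e on N6 at the reactant end of the path beside -0.11 e on N6 at the transition state. On the alkyne, the ring-bearing carbon shows -0.05 e on C5 at the reactant end of the path beside -0.10 e on C5 at the transition state. Its neighbour shows -0.16 e on C7 at the reactant end of the path beside -0.21 e on C7 at the transition state.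

Energy comes at the end of these notes. Note the convention: what follows is electronic energy at PBE0-D3(BJ)/def2-TZVP on geometries from B3LYP-D3(BJ)/def2-SVP in the gas phase wherever nothing else is named, with each barrier counted from the separated molecules. Over the whole step, the calculation arrives at a reaction energy in electronic energy between the separate, relaxed molecules of the two sides at PBE0-D3(BJ)/def2-TZVP//B3LYP-D3(BJ)/def2-SVP in the gas phase that comes to -68.1 kcal/mol.

The climb to the transition state is the remaining item, and here the computed path has a barrier of 6.3 kcal/mol in electronic energy above the separated molecules at PBE0-D3(BJ)/def2-TZVP//B3LYP-D3(BJ)/def2-SVP in the gas phase. The blind forecast of 13.0 kcal/mol for the barrier in electronic energy above the separated molecules at PBE0-D3(BJ)/def2-TZVP//B3LYP-D3(BJ)/def2-SVP in the gas phase was 6.7 kcal/mol too high.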